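Look at the drawing with me, and begin with the groups: `Fc1c(F)c(F)c([C@@:3]2([N+:7](=[O:4])[O-:9])CC[CH2:2]2)c(F)c1F>>[O:4]=[N:7][OH:9].Fc1c(F)c(F)c([C:3]2=[CH:2]CC2)c(F)c1F`. What sits on C3? It holds the nitro group through N7 and the pentafluorophenyl ring, and it belongs to a four-membered ring. What sits next to it? C2, a ring carbon bonded directly to C3 and carrying H2. Now look at the nitro group. It has two oxygens: O4, drawn double to N7, and O9, drawn single and with the negative formal charge, while N7 has the positive one.

Next, read across the arrow. On the right, the former H2 stands on O9, and N7 is gone from C3. The nitro group has left as nitrous acid, and the ring still has four atoms, now with a double bond between C2 and C3. What has to change, then? H2-O9 forms, H2-C2 breaks, C3-N7 breaks, and C2-C3 rises to a double bond.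

The step drawn here, read from left to right, is a five-centre loss of nitrous acid from a nitroalkane.

The saddle point and the minima on both sides were optimised at B3LYP-D3(BJ)/def2-SVP in the gas phase. Every other level you meet today is a single point on those structures. That leaves you with three questions. How high is the barrier? What is the energy of the whole step? And how far do these numbers differ from level to level?

What follows is electronic energy at B3LYP-D3(BJ)/def2-SVP in the gas phase, with each barrier counted from the reactant at its lowest located minimum, wherever nothing else is named. For the saddle point, the calculation gives a 42.0 kcal/mol barrier at B3LYP-D3(BJ)/def2-SVP in the gas phase, in electronic energy, above the reactant at its lowest located minimum. For the step as a whole, you have a 23.9 kcal/mol reaction energy at B3LYP-D3(BJ)/def2-SVP in the gas phase, in electronic energy, between the separate, relaxed molecules of the two sides.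

Now keep the structures and change the level. Start with B3LYP/6-31G(d). What does the saddle point come to there? You get a 42.5 kcal/mol barrier at B3LYP/6-31G(d)//B3LYP-D3(BJ)/def2-SVP in the gas phase, in electronic energy, above the reactant at its lowest located minimum. The whole step comes to a 17.2 kcal/mol reaction energy at B3LYP/6-31G(d)//B3LYP-D3(BJ)/def2-SVP in the gas phase, in electronic energy, between the separate, relaxed molecules of the two sides. And the shift in the barrier?

In electronic energy in the gas phase, the change from B3LYP-D3(BJ)/def2-SVP to B3LYP/6-31G(d)//B3LYP-D3(BJ)/def2-SVP moves the barrier, counted from the reactant at its lowest located minimum, by 0.5 kcal/mol: the two values count as about the same.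

Then take PBE0-D3(BJ)/def2-SVP, on the same structures. Here the saddle point stands at a 45.1 kcal/mol barrier at PBE0-D3(BJ)/def2-SVP//B3LYP-D3(BJ)/def2-SVP in the gas phase, in electronic energy, above the reactant at its lowest located minimum. For the whole step, you now read a 28.2 kcal/mol reaction energy at PBE0-D3(BJ)/def2-SVP//B3LYP-D3(BJ)/def2-SVP in the gas phase, in electronic energy, between the separate, relaxed molecules of the two sides. What is the shift this time?

In electronic energy in the gas phase, the change from B3LYP-D3(BJ)/def2-SVP to PBE0-D3(BJ)/def2-SVP//B3LYP-D3(BJ)/def2-SVP raises the barrier, counted from the reactant at its lowest located minimum, by 3.1 kcal/mol.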